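In `CS(=O)(=O)[C:2]([CH:8]=[CH2:7])=[CH2:6].c1coc(C[CH:4]=[O:5])c1>>CS(=O)(=O)[C:2]1=[CH:8][CH2:7][C@H:4](Cc2ccco2)[O:5][CH2:6]1` a methylsulfonyl group sits on C2, and C2 is bonded to two carbons: the methylene carbon C6 and the CH carbon C8, whose other neighbour is the terminal methylene carbon C7. The reacting ends of this four-carbon chain are therefore C6 and C7, each one atom away from a carbon of the inner pair. In the second molecule the aldehyde carbon C4 carries a hydrogen and a furylmethyl group, and O5 is the carbonyl oxygen; the furan ring stands outside the bonds that change. Two bonds form, C7-C4 and C6-O5, and they close a ring of six atoms: C2, C8, C7, C4, O5 and C6. C8-C2 rises to a double bond, while C7-C8, C2-C6 and C4-O5 each drop to a single bond. In the product the methylsulfonyl group stays on C2, and C4 is a stereocentre that bears the furylmethyl group. The step drawn here, read from left to right, is a hetero-Diels-Alder reaction of a diene with a heterodienophile. The saddle point treated here is the endo one.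

How high does this saddle point stand above the two molecules, and what becomes of that figure from one kind of energy to the next? The level is ωB97M-V/def2-TZVP//B3LYP-D3(BJ)/def2-SVP in the gas phase, the energies are given in electronic energy and a barrier is counted from the separated molecules, unless something else is named. On this convention the calculation arrives at a barrier of 18.0 kcal/mol above the separated molecules, in electronic energy at ωB97M-V/def2-TZVP//B3LYP-D3(BJ)/def2-SVP in the gas phase. The vibrations of the molecules enter next, and the saddle point stands at a barrier of 20.5 kcal/mol above the separated molecules, in electronic energy with zero-point energy at ωB97M-V/def2-TZVP//B3LYP-D3(BJ)/def2-SVP in the gas phase. Going from electronic energy to electronic energy with zero-point energy at B3LYP-D3(BJ)/def2-SVP in the gas phase raises the barrier, counted from the separated molecules, by 2.5 kcal/mol. The thermal terms then lead to a barrier of 19.4 kcal/mol above the separated molecules, in enthalpy at ωB97M-V/def2-TZVP//B3LYP-D3(BJ)/def2-SVP in the gas phase. Going from electronic energy to enthalpy at B3LYP-D3(BJ)/def2-SVP in the gas phase raises the barrier, counted from the separated molecules, by 1.4 kcal/mol. The next kind of energy brings in the temperature-weighted vibrational, rotational and translational terms, and the step now shows a barrier of 34.6 kcal/mol above the separated molecules, in free energy (harmonic, 1 atm) at ωB97M-V/def2-TZVP//B3LYP-D3(BJ)/def2-SVP in the gas phase. Going from electronic energy to free energy (harmonic, 1 atm) at B3LYP-D3(BJ)/def2-SVP in the gas phase raises the barrier, counted from the separated molecules, by 16.6 kcal/mol. A separate treatment of the low modes gives a barrier of 35.4 kcal/mol above the separated molecules, in free energy (low modes after Grimme, 1 atm) at ωB97M-V/def2-TZVP//B3LYP-D3(BJ)/def2-SVP in the gas phase.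

The standard state of a free energy is the reference concentration or pressure to which each species is referred, and for dissolved molecules it is a fixed molar concentration. On that reference the saddle point comes out at a barrier of 32.7 kcal/mol above the separated molecules, in free energy (harmonic, 1 M) at ωB97M-V/def2-TZVP//B3LYP-D3(BJ)/def2-SVP in the gas phase. Its counterpart for the other treatment of the vibrations is a barrier of 33.5 kcal/mol above the separated molecules, in free energy (low modes after Grimme, 1 M) at ωB97M-V/def2-TZVP//B3LYP-D3(BJ)/def2-SVP in the gas phase.

Where does the step lead? The path shows a reaction energy of -22.4 kcal/mol between the minima at the two ends of the path, in electronic energy at B3LYP-D3(BJ)/def2-SVP in the gas phase. The step has a reaction energy of -24.9 kcal/mol between the minima at the two ends of the path, in electronic energy at ωB97M-V/def2-TZVP//B3LYP-D3(BJ)/def2-SVP in the gas phase.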